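The forecaster could see two drawn molecules, the labelled atoms and the list of bonds that change. It could see no energy, no distance and no charge from any calculation. What it had to supply was a barrier, two lengths at the saddle point and a judgement on where that saddle point lies along the way.

What do the structures say? Partner A is `C/[CH:4]=[CH:6]/[CH:5]=[CH:8]/OC`, which bears C4, C5, C6 and C8, and partner B is `[O:9]=[CH:1]C(F)(F)F`, which bears C1 and O9. In partner A a methoxy group stands on C8 and a methyl group on C4, with C5 and C6 between them. In partner B a trifluoromethyl group stands on C1, and C1 is doubly bonded to O9. The product `CO[C@H:8]1[CH:5]=[CH:6][C@@H:4](C)[C@@H:1](C(F)(F)F)[O:9]1` is a ring of six atoms. To reach it, C4-C1 forms and C8-O9 forms, while C1-O9, C4-C6 and C5-C8 drop to single bonds and the double bond moves to the middle of the old chain of carbons. The reacting atoms make a ring of six at the transition state, and the approach is endo.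

How did the forecast reach its two lengths? The forecaster reasoned that the methoxy group pushes electron density along the chain, so that C4 would be the most nucleophilic carbon. It reasoned that the trifluoromethyl group pulls density away from C1, so that C1 should be strongly electrophilic. The carbon-carbon contact was therefore expected to be the tighter of the two at the saddle point. For the other contact, the forecaster argued that C8 could carry positive charge comfortably next to its methoxy group, and that O9 would be only a weak nucleophile. The carbon-oxygen distance was expected to remain clearly the longer one.

How did it reach a barrier and a position? The forecaster thought that the orbital gap between such partners would be small, and that the barrier should therefore be low for a thermal ring closure. With both new bonds expected to be incomplete, the forecaster judged that the saddle point would come early.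

Now the carbon-carbon distance. The optimised saddle point has C4-C1 at 2.00 Å at the transition state, against C4-C1 at 1.54 Å at the product end of the path. The blind forecast of 2.10 Å for C4-C1 at the transition state was 0.10 Å too long, which counts as a hit.

The carbon-oxygen distance is the next question. In the same structure one finds C8-O9 at 2.18 Å, and the finished ring has C8-O9 at 1.43 Å at the product end of the path. On this length, the blind forecast of 2.55 Å for C8-O9 at the transition state was 0.37 Å too long.

What do the frontier orbitals look like? The calculation places the HOMO of partner A at -5.5 eV at B3LYP-D3(BJ)/def2-SVP and the LUMO of partner B at -2.2 eV at B3LYP-D3(BJ)/def2-SVP. Between the two possible pairings, the gap from the HOMO of partner B to the LUMO of partner A at B3LYP-D3(BJ)/def2-SVP, 8.0 eV, is larger than the gap from the HOMO of partner A to the LUMO of partner B at B3LYP-D3(BJ)/def2-SVP, 3.3 eV.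

How high is the climb? A convention is needed here: energies are given in enthalpy at ωB97M-V/def2-TZVP//B3LYP-D3(BJ)/def2-SVP in the gas phase, unless something else is named, and a barrier is counted from the separated molecules. The calculation gives a barrier in enthalpy above the separated molecules at ωB97M-V/def2-TZVP//B3LYP-D3(BJ)/def2-SVP in the gas phase that comes to 11.3 kcal/mol. The blind forecast of 14.0 kcal/mol for the barrier in enthalpy above the separated molecules at ωB97M-V/def2-TZVP//B3LYP-D3(BJ)/def2-SVP in the gas phase was 2.7 kcal/mol too high. The ring closure as a whole comes with a -31.5 kcal/mol reaction energy in enthalpy between the separate, relaxed molecules of the two sides at ωB97M-V/def2-TZVP//B3LYP-D3(BJ)/def2-SVP in the gas phase.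

How much electron density has crossed between the molecules at that point? For what follows, charges are IAO charges and bond orders are Wiberg bond orders in the IAO basis, at B3LYP-D3(BJ)/def2-SVP. By that count, partner A has given up 0.36 e of charge at the transition state. On the atoms of the carbonyl group, the analysis shows O9 with a charge of -0.34 e at the reactant end of the path and O9 with a charge of -0.50 e at the transition state. For the carbon that bears the methoxy group it shows C8 with a charge of 0.09 e at the reactant end of the path and C8 with a charge of 0.20 e at the transition state.

How far have the new bonds come? C4-C1 has covered 48% of the way to its product bond order, and C8-O9 has covered 24% of the way to its product bond order. The bond-order analysis also yields a synchronicity of 0.66 at the transition state, and along the path the bonds change in one stage. On average the two forming bonds stand at 36% of their change in bond order at the transition state.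

That leaves the place of the saddle point on the way to the ring. The blind forecast that the transition state would be early holds: the transition state is early.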